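`[F:9][C:8][F:5].CC(C)(c1cccc(F)c1)[C:4]#[CH:2]`

Bonds to make: C8-C2 and C8-C4, both from the same carbon; bonds to break as drawn: none. The reaction as drawn: `[F:9][C:8][F:5].CC(C)(c1cccc(F)c1)[C:4]#[CH:2]>>CC(C)(c1cccc(F)c1)[C:4]1=[CH:2][C@@:8]1([F:9])[F:5]`. The step drawn here, read from left to right, is an addition of a singlet carbene to an alkyne (a cyclopropene forms).

The carbene is `[F:9][C:8][F:5]`, difluorocarbene. C8 is its one carbon, with two neighbours, F9 and F5, and no formal charge is drawn on any atom. The alkyne is `[CH:2]#[C:4]C(C)(C)c1cccc(F)c1`, a terminal one. C2 and C4 are joined by the triple bond, C2 bears the alkyne hydrogen, and C4 bears a quaternary carbon. That quaternary carbon carries two methyl groups and a six-membered phenyl ring, and the ring has one fluorine meta to the point of attachment. Note for later: the reacting atoms are C8 on one side and C2 and C4 on the other, so the one carbene carbon has to bond to both alkyne carbons.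

The product is `CC(C)([C:4]1=[CH:2][C:8]1([F:9])[F:5])c1cccc(F)c1`, and what is new in it is a three-membered ring of C2, C4 and C8. C2-C4 is drawn double in this ring, where the alkyne has it triple. C8 now bears F9, F5 and both alkene carbons, C2 bears the hydrogen, and C4 bears the quaternary carbon.

B3LYP-D3(BJ)/def2-SVP, gas phase, for energies, geometries and harmonic frequencies alike; in this class two molecules meet at the saddle point, and both barriers count from the separated molecules. To the electronic barrier is added the change in zero-point energy, the energy that a molecule's vibrations keep even at absolute zero. This step has an electronic barrier of 5.7 kcal/mol; with zero-point energy it stands at 6.4 kcal/mol: a correction of +0.7 kcal/mol. 94 steps counted for the class: a median correction of +0.8 kcal/mol, four in five between +0.6 kcal/mol and +0.9 kcal/mol; this step's correction lies inside that range. With 0.8 kcal/mol added, the electronic barrier met the barrier with zero-point energy within 0.2 kcal/mol in at least four of five counted steps; the same serves for a further step of the class. On this step the rule predicts 6.5 kcal/mol, the calculation finds 6.4 kcal/mol, 0.1 kcal/mol away, inside the margin.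

How often such an estimate holds was counted on some computed cases of the class; for further cases it may hold less often.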